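Which groups sit on or next to the reacting atoms of `CC(=O)[N-:6][N+:3](C)=[CH2:9].N#CC[CH:2]=[CH2:7]>>CC(=O)[N:6]1[N:3](C)[CH2:9][C@@H:2](CC#N)[CH2:7]1`?

The step drawn here, read from left to right, is a 1,3-dipolar cycloaddition of an azomethine imine to an alkene.

What stands on the left? In the dipole `[CH2:9]=[N+:3](C)[N-:6]C(C)=O`, N6 carries a formal negative charge and an acetyl group. Its neighbour N3 carries a formal positive charge and a methyl group, and N3 is double-bonded to C9, a methylene end with two hydrogens. The alkene `[CH2:7]=[CH:2]CC#N` has its double bond between C2 and C7. C7 is a methylene end, and C2 bears one hydrogen and the cyanomethyl group.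

What stands on the right? The product `CC(=O)[N:6]1[CH2:7][C@H:2](CC#N)[CH2:9][N:3]1C` is a single molecule with a saturated ring of five atoms: N6, N3, C9, C2 and C7.

Which bonds are new, and which are gone? Two bonds form. C9-C2 joins the carbon end of the dipole to the alkene carbon that bears the cyanomethyl group, and N6-C7 joins the negatively charged nitrogen to the methylene end of the alkene. No bond breaks: C9-N3 drops to a single bond, and C2-C7 drops to a single bond.

What else differs at these atoms? Neither N3 nor N6 carries a formal charge on the product side. C2 is drawn there with a defined configuration.

The two levels differ in how the energy is computed, not in the structures: the geometries are those of B3LYP-D3(BJ)/def2-SVP; each reaction energy is taken between the separate, relaxed molecules of the two sides; electronic energies in the gas phase are used throughout.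

From B3LYP-D3(BJ)/def2-SVP to ωB97M-V/def2-TZVP this step's reaction energy goes from -47.6 kcal/mol to -48.8 kcal/mol; the shift is -1.2 kcal/mol.

For this class (238 counted steps), the median shift is -1.9 kcal/mol and eight of ten fall between -2.9 kcal/mol and -0.7 kcal/mol; among those counted, this step lies inside that span.

For a further step in this class, its reaction energy at B3LYP-D3(BJ)/def2-SVP less 1.9 kcal/mol stands for the one at ωB97M-V/def2-TZVP, usually to within 1.2 kcal/mol, that span's farthest reach from its median; it is the shift's spread that the margin measures: how near either level comes to the true value is another matter.

This step by the rule: -47.6 kcal/mol less 1.9 kcal/mol comes to -49.5 kcal/mol, where ωB97M-V/def2-TZVP gives -48.8 kcal/mol, 0.7 kcal/mol away, inside the margin.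

How often such an estimate holds was counted on some computed cases of the class; for further cases it may hold less often.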